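`COC(=O)[C:4]#[N+:7][N-:1]C.COC(=O)[C:6]#[N:3]`

I start with the drawing. One molecule is a chain of three atoms, C4, N7 and N1. C4 carries an ester group. N7 carries the positive formal charge and N1 the negative one, and N1 also carries a methyl group. C4-N7 is drawn as a triple bond. The other molecule has an ester group on C6, and N3-C6 is drawn as a triple bond too. So both carbons that react carry an ester group.

Here is the step as drawn: `COC(=O)[C:4]#[N+:7][N-:1]C.COC(=O)[C:6]#[N:3]>>COC(=O)[c:4]1[n:7][n:1](C)[c:6](C(=O)OC)[n:3]1`. C4-N3 forms and N1-C6 forms. The drawn product holds a five-membered ring of three nitrogens and two carbons.

As drawn, from left to right, this step is a 1,3-dipolar cycloaddition of a nitrile imine to a nitrile.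

Now I ask what is open. How high is the saddle point above the starting molecules? Which number do I call the barrier, once I vary the kind of energy? What happens to it at other levels and in other media? And where does the step end?

I fix the convention now: barriers are counted from the separated molecules; unless something else is named they are given in electronic energy, in the gas phase, at ωB97M-V/def2-TZVP//B3LYP-D3(BJ)/def2-SVP. For this saddle point the calculation finds a barrier in electronic energy above the separated molecules at ωB97M-V/def2-TZVP//B3LYP-D3(BJ)/def2-SVP in the gas phase that comes to 6.8 kcal/mol.

I go through the kinds of energy one at a time. With the zero-point energy in, I have a barrier in electronic energy with zero-point energy above the separated molecules at ωB97M-V/def2-TZVP//B3LYP-D3(BJ)/def2-SVP in the gas phase that comes to 7.3 kcal/mol. Enthalpy brings a barrier in enthalpy above the separated molecules at ωB97M-V/def2-TZVP//B3LYP-D3(BJ)/def2-SVP in the gas phase that comes to 7.1 kcal/mol.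

The activation quantity that enters a rate constant is the difference between the saddle point and the starting molecules at a stated temperature and standard state, with every thermal term counted. For it I note a barrier in free energy (harmonic, 1 atm) above the separated molecules at ωB97M-V/def2-TZVP//B3LYP-D3(BJ)/def2-SVP in the gas phase that comes to 19.4 kcal/mol. Now I change the treatment of the low modes, and I get a barrier in free energy (low modes after Grimme, 1 atm) above the separated molecules at ωB97M-V/def2-TZVP//B3LYP-D3(BJ)/def2-SVP in the gas phase that comes to 20.6 kcal/mol. Then I go back to the harmonic modes and change the standard state, which gives a barrier in free energy (harmonic, 1 M) above the separated molecules at ωB97M-V/def2-TZVP//B3LYP-D3(BJ)/def2-SVP in the gas phase that comes to 17.5 kcal/mol. The remaining pairing gives a barrier in free energy (low modes after Grimme, 1 M) above the separated molecules at ωB97M-V/def2-TZVP//B3LYP-D3(BJ)/def2-SVP in the gas phase that comes to 18.7 kcal/mol.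

I turn to the level of theory and keep the geometries fixed. On the geometries optimised at B3LYP-D3(BJ)/def2-SVP, the saddle point's and those of the minima on both sides, the barrier in electronic energy above the separated molecules in the gas phase comes to 2.0 kcal/mol at B3LYP-D3(BJ)/def2-SVP, 5.3 kcal/mol at B3LYP-D3(BJ)/def2-TZVP, 4.2 kcal/mol at PBE0-D3(BJ)/def2-TZVP, 7.5 kcal/mol at ωB97X-D/6-311+G(d,p) and 6.8 kcal/mol at ωB97M-V/def2-TZVP.

I take each one against the geometry's own level. Going from B3LYP-D3(BJ)/def2-SVP to B3LYP-D3(BJ)/def2-TZVP//B3LYP-D3(BJ)/def2-SVP, in electronic energy in the gas phase, raises the barrier, counted from the separated molecules, by 3.3 kcal/mol. Going from B3LYP-D3(BJ)/def2-SVP to PBE0-D3(BJ)/def2-TZVP//B3LYP-D3(BJ)/def2-SVP, in electronic energy in the gas phase, raises the barrier, counted from the separated molecules, by 2.2 kcal/mol. Going from B3LYP-D3(BJ)/def2-SVP to ωB97X-D/6-311+G(d,p)//B3LYP-D3(BJ)/def2-SVP, in electronic energy in the gas phase, raises the barrier, counted from the separated molecules, by 5.5 kcal/mol.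

Last comes the medium, with two continuum models of one solvent and then the same two models of another.

Going from the gas phase to a conductor-like polarizable continuum model of acetonitrile at B3LYP-D3(BJ)/def2-SVP, in electronic energy, raises the barrier, counted from the separated molecules, by 1.9 kcal/mol. Going from the gas phase to the SMD (solvation model based on density) continuum model of acetonitrile at B3LYP-D3(BJ)/def2-SVP, in electronic energy, raises the barrier, counted from the separated molecules, by 1.7 kcal/mol. Going from the gas phase to a conductor-like polarizable continuum model of toluene at B3LYP-D3(BJ)/def2-SVP, in electronic energy, raises the barrier, counted from the separated molecules, by 1.1 kcal/mol. Going from the gas phase to the SMD (solvation model based on density) continuum model of toluene at B3LYP-D3(BJ)/def2-SVP, in electronic energy, moves the barrier, counted from the separated molecules, by 0.8 kcal/mol, which counts as about the same.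

That leaves the end of the path. The step has a reaction energy of -80.2 kcal/mol in electronic energy between the minima at the two ends of the path at B3LYP-D3(BJ)/def2-SVP in the gas phase. The step has a reaction energy of -85.0 kcal/mol in electronic energy between the minima at the two ends of the path at ωB97M-V/def2-TZVP//B3LYP-D3(BJ)/def2-SVP in the gas phase.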